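On the left of `CCOC(=O)/[CH:2]=[S+:4]/[O-:3].FC(F)(F)[C:8]#[CH:6]>>CCOC(=O)[C@H:2]1[S:4][O:3][CH:6]=[C:8]1C(F)(F)F`, C2 carries one hydrogen and an ester group, whose carbonyl carbon is attached directly to C2. C2 is doubly bonded to S4, and S4 bears O3; in the drawing, S4 has the formal positive charge and O3 the formal negative charge. The second molecule holds a triple bond between C8 and C6. C8 bears the trifluoromethyl group, and C6 bears a hydrogen. As drawn, from left to right, this step is a 1,3-dipolar cycloaddition of a sulfine (a thiocarbonyl oxide) to an alkyne. This sulfine has two forms, and this step starts from the one with the larger group on carbon across from the oxygen; its barrier and reaction energy count from that form alone.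

Reading across the arrow, C2 becomes bonded to C8 and O3 becomes bonded to C6, so two bonds form, C2-C8 and O3-C6. The ester-bearing carbon thus meets the carbon with the trifluoromethyl group, and the oxygen meets the carbon with the hydrogen. The drawn product holds a five-membered ring of C2, S4, O3, C6 and C8, in which S4 is bonded to both C2 and O3. C2-S4 drops to a single bond. The triple bond C8-C6 of the left side is drawn double in the ring. The formal charges on S4 and O3 are gone from the drawing. C2 is now a stereocentre, bearing hydrogen, the ester group, S4 and C8, and the two groups stand on neighbouring ring atoms, the ester group on C2 and the trifluoromethyl group on C8.

The path can now be followed from the reactant end. Here the level is B3LYP-D3(BJ)/def2-SVP in the gas phase, energies are told in electronic energy and a barrier is measured from the complex of the two partners, save where something else is named. The charges are IAO charges and the bond orders are of Wiberg's kind, in the IAO basis. The two distances to watch are C2-C8 and O3-C6: at 2% of the stretch of the path in which the bonds change, the electronic energy at B3LYP-D3(BJ)/def2-SVP in the gas phase is 7.5 kcal/mol above the complex of the two partners, with C2-C8 at 2.68 Å (bond order 0.06), O3-C6 at 2.46 Å (0.08).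

Where on the path does the transition state lie? The transition state is reached at 39% of the stretch of the path in which the bonds change. How high is the barrier there? The calculation gives a 15.6 kcal/mol barrier at B3LYP-D3(BJ)/def2-SVP in the gas phase, in electronic energy, above the complex of the two partners, and beside it stands a 23.4 kcal/mol barrier at ωB97M-V/def2-TZVP//B3LYP-D3(BJ)/def2-SVP in the gas phase, in electronic energy, above the complex of the two partners. How far have the two forming bonds come at this saddle point? Early or late is judged here by the bond orders: on average the two forming bonds have come 30% of their way at the transition state (early under 40%, late over 60%), which makes it early; the place on the way, in per cent of the stretch, is a second measure. Along the path the bonds change in one stage.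

Then attention returns to C2-C8 and O3-C6: at 76% of the stretch of the path in which the bonds change, the electronic energy at B3LYP-D3(BJ)/def2-SVP in the gas phase is 14.1 kcal/mol below the complex of the two partners, with C2-C8 at 1.89 Å (bond order 0.80), O3-C6 at 1.61 Å (0.90). The point at 76% of that stretch is not the path's end: its energy stands 49.7 kcal/mol above the minimum at the product end of the path. The step has a reaction energy of -63.8 kcal/mol at B3LYP-D3(BJ)/def2-SVP in the gas phase, in electronic energy, between the minima at the two ends of the path. Oxidised sulfur needs a larger basis than def2-SVP. With the geometries unchanged, a better level, ωB97M-V/def2-TZVP, gives this step a reaction energy of -54.6 kcal/mol.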